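`CC(C)O[C@@H:2]1[CH2:3][C:4](=O)[CH2:6]1`

Two bonds have to break, C3-C2 and C6-C4, and none has to form between atoms that were apart. C3-C4 rises to a double bond, and C2-C6 rises to a double bond. The reactant `CC(C)O[CH:2]1[CH2:3][C:4](=O)[CH2:6]1` is a four-membered ring that carries a ketone and an ether oxygen. C2 bears the isopropoxy group and C4 bears the carbonyl oxygen, while C3 and C6 are the two methylene groups between them. Cutting the ring across gives `[CH2:6]=[CH:2]OC(C)C`, with the isopropoxy group on C2, and `C=C=O`. The step drawn here, read from left to right, is a [2+2] cycloreversion of a cyclobutanone to a ketene and an alkene.

What has to be known before anyone quotes a height for this step? How high is the saddle point between these species? High in which kind of energy, and high above what? Each of these questions needs its own answer, and a bare number answers none of them. Barriers are counted from the reactant at its lowest located minimum; unless something else is named they are given in electronic energy, in the gas phase, at ωB97M-V/def2-TZVP//B3LYP-D3(BJ)/def2-SVP. On that convention the calculation finds a barrier of 43.9 kcal/mol in electronic energy above the reactant at its lowest located minimum at ωB97M-V/def2-TZVP//B3LYP-D3(BJ)/def2-SVP in the gas phase.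

Is that the quantity to quote, though? It leaves out the vibrations of the molecule altogether. With zero-point energy included, the step has a barrier of 42.1 kcal/mol in electronic energy with zero-point energy above the reactant at its lowest located minimum at ωB97M-V/def2-TZVP//B3LYP-D3(BJ)/def2-SVP in the gas phase. What about the thermal terms? As an enthalpy, the step has a barrier of 42.3 kcal/mol in enthalpy above the reactant at its lowest located minimum at ωB97M-V/def2-TZVP//B3LYP-D3(BJ)/def2-SVP in the gas phase.

The free energy of activation is the free energy of the saddle point minus that of the starting species, each with its enthalpy and entropy terms at a given temperature and standard state. In that kind of energy the step has a barrier of 42.2 kcal/mol in free energy (harmonic, 1 atm) above the reactant at its lowest located minimum at ωB97M-V/def2-TZVP//B3LYP-D3(BJ)/def2-SVP in the gas phase. How much rests on the treatment of the low modes? Handled after Grimme, they bring a barrier of 42.0 kcal/mol in free energy (low modes after Grimme, 1 atm) above the reactant at its lowest located minimum at ωB97M-V/def2-TZVP//B3LYP-D3(BJ)/def2-SVP in the gas phase. Does the standard state matter? The other standard state brings a barrier of 42.2 kcal/mol in free energy (harmonic, 1 M) above the reactant at its lowest located minimum at ωB97M-V/def2-TZVP//B3LYP-D3(BJ)/def2-SVP in the gas phase. With both changes in place, the calculation has a barrier of 42.0 kcal/mol in free energy (low modes after Grimme, 1 M) above the reactant at its lowest located minimum at ωB97M-V/def2-TZVP//B3LYP-D3(BJ)/def2-SVP in the gas phase. Put as a shift, going from electronic energy to free energy (low modes after Grimme, 1 M) at B3LYP-D3(BJ)/def2-SVP in the gas phase lowers the barrier, counted from the reactant at its lowest located minimum, by 1.9 kcal/mol.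

Is the zero settled by now? Every number so far starts from the lowest minimum of the reactant. The path also has a minimum at its reactant end, and that is a starting point of its own. From the second of these, the step has a barrier of 43.8 kcal/mol in electronic energy above the minimum at the reactant end of the path at ωB97M-V/def2-TZVP//B3LYP-D3(BJ)/def2-SVP in the gas phase.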